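Start with what sits on the reacting atoms. The dipole `Cl[C:1]#[N+:4][O-:5]` is a three-atom chain, C1, N4 and O5, with a chlorine on C1 and a formal negative charge on O5. Its partner `C[C:8]1=[CH:7]CCC1=O` is a five-membered ring ketone with a double bond between C7 and C8. C8 carries a methyl group and is bonded to the carbonyl carbon; C7 carries one hydrogen and is bonded to a ring methylene group.

The chain can add across the double bond in two orientations. On path 2, C1-C7 forms and O5-C8 forms, giving `C[C@@:8]12[O:5][N:4]=[C:1](Cl)[C@@H:7]1CCC2=O`. On path 1, C1-C8 forms and O5-C7 forms, giving `C[C@]12C(=O)CC[C@H]1ON=C2Cl`. Either way the reacting atoms form a ring of five atoms at the transition state, and the new ring is fused to the ketone ring along the old double bond.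

From the structures alone, the forecaster reasoned that space around the two alkene carbons would count as much as orbital effects. It reasoned that the oxygen end of the dipole should tolerate a carbon that bears no hydrogen, while the chlorine-bearing carbon end would need an open approach. The forecaster argued that path 1 would have to build a quaternary carbon next to the methyl group, the carbonyl group and the chlorinated carbon all at once. It thought that C7 should also be the position made ready for attack by the conjugated carbonyl group, so that both considerations would point one way; that last step was probably mistaken, since polarity would pair C7 with the dipole's nucleophilic end, which is O5 rather than C1. The forecaster expected that path 2 would have the lower barrier.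

A word on conventions: what follows is electronic energy at ωB97M-V/def2-TZVP on geometries from B3LYP-D3(BJ)/def2-SVP in the gas phase wherever nothing else is named, with each barrier counted from the separated molecules. On the barriers, the blind forecast that path 2 would have the lower barrier does not hold: the barrier in electronic energy above the separated molecules at ωB97M-V/def2-TZVP//B3LYP-D3(BJ)/def2-SVP in the gas phase on path 1, 8.8 kcal/mol, and that on path 2, 9.7 kcal/mol, are about the same. As for the gap, the barrier in electronic energy above the separated molecules at ωB97M-V/def2-TZVP//B3LYP-D3(BJ)/def2-SVP in the gas phase of path 2 and that of path 1 lie 0.9 kcal/mol apart, which counts as about the same. Path 1 and path 2 lie too close to name a winner.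

The products come next: the reaction energy in electronic energy between the separate, relaxed molecules of the two sides at ωB97M-V/def2-TZVP//B3LYP-D3(BJ)/def2-SVP in the gas phase on path 1, -55.4 kcal/mol, and that on path 2, -55.1 kcal/mol, are about the same.

What sets the two saddle points apart? For the quantities that follow, charges are IAO charges and bond orders are Wiberg bond orders in the IAO basis, at B3LYP-D3(BJ)/def2-SVP. In position along the path, the transition state is early in both paths. A good part of the rest is shared: the two paths are about the same in the mean share of their change in bond order that the two forming bonds have made, the charge on C1 and the charge on O5, all at the transition state. The balance between the two forming bonds is another matter, and here the synchronicity at the transition state of path 2, 0.74, is smaller than that at the transition state of path 1, 1.00. The alkene carbons are also worth a look. Path 2 shows a charge of -0.13 e on C7 at the transition state of path 2 and a charge of -0.01 e on C8. Path 1 shows a charge of -0.06 e on C8 at the transition state of path 1 and a charge of -0.07 e on C7.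

Last, the barriers as the geometry's own method has them: the barrier in electronic energy above the separated molecules at B3LYP-D3(BJ)/def2-SVP in the gas phase on path 1, 3.7 kcal/mol, and that on path 2, 3.9 kcal/mol, are about the same.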